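`CCO[C:1]1=[CH:5][C@H:3](OC)[C:7]1=O>>CCO[C:1](/[CH:5]=[CH:3]/OC)=[C:7]=O`

`CO[C@H:3]1[CH:5]=[C:1](C(=O)N(C)C)[C:7]1=O>>CO/[CH:3]=[CH:5]/[C:1](C(=O)N(C)C)=[C:7]=O`

One class holds both reactions shown: taken from left to right as drawn, either one is an electrocyclic ring opening of a cyclobutenone to a vinylketene.

Both reactions make the same change at the same labelled atoms. The left-hand side of each is a cyclobutenone: a four-membered ring with a ketone carbonyl, a ring double bond and a methoxy group on its saturated carbon. By label, the ring runs C1, C5, C3, C7, with the carbonyl on C7 and the methoxy group on C3. The right-hand side of each is an open chain: a vinylketene, its ketene unit on C1 and C7, the methoxy group at the chain end on C3.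

Bonds, once for both: C7-C3 breaks. C7-C1 rises to a double bond, and that makes the ketene. C5-C3 rises to a double bond, drawn trans, and C1-C5 drops to a single bond. The stereocentre drawn at C3 is gone.

The one changed group sits on C1, on both sides. The ethoxy member has an ethoxy group there, bound through its oxygen; the dimethylcarbamoyl member has a dimethylcarbamoyl group, bound through its carbonyl carbon. C1 is itself an atom whose bonds change. It is bonded to both C5 and C7 on the left-hand side, and C3 is further off.

The four numbers rest on the structures optimised at B3LYP-D3(BJ)/def2-SVP, on which the harmonic frequencies are computed at the same level; only the kind of energy changes; level and medium stay B3LYP-D3(BJ)/def2-SVP and the gas phase; a difference of 1.0 kcal/mol or less is too close to call; above that, the lower reaction energy is the more negative or less positive one; right-hand side less left-hand side, taken between the reactant and the product, each at its lowest located minimum: that is either member's reaction energy; each free energy is that of ideal gases at 1 atm and 298.15 K.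

The ethoxy member has a reaction energy of 7.7 kcal/mol in electronic energy, the dimethylcarbamoyl member one of -8.3 kcal/mol; the dimethylcarbamoyl member's reaction energy is the lower of the two, by 16.0 kcal/mol.

In free energy, 4.8 kcal/mol is computed as the reaction energy of the ethoxy member, -9.3 kcal/mol as that of the dimethylcarbamoyl member; the two differ by 14.1 kcal/mol, with the dimethylcarbamoyl member the lower.

The dimethylcarbamoyl member's reaction energy less the ethoxy member's equals the energy of an exchange on paper, in which the dimethylcarbamoyl member's reaction runs forwards and the ethoxy member's backwards.

The ethoxy member's reaction energy shifts by -2.9 kcal/mol between electronic energy and free energy; the dimethylcarbamoyl member's shifts by -1.0 kcal/mol; the difference between the two changes by 1.9 kcal/mol, from -16.0 kcal/mol to -14.1 kcal/mol.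

For this class the count runs over 275 pairs, which draw on 256 reactions: by size, reaction energies shift by 2.0 kcal/mol in the median and differences change by 0.5 kcal/mol; eight in ten differences change by no more than 1.0 kcal/mol; for the 198 pairs that can be ranked in electronic energy, the ranking in free energy is the same in 188, reversed in none and too close to call in 10; this pair is part of that count.

If the pair is a new one of this class, the difference in electronic energy is kept as the estimate in free energy, with 1.0 kcal/mol either way covering eight cases out of ten; the ranking is kept in 188 of 198 ranked pairs; for a single reaction energy the median shift is 2.0 kcal/mol, two times the difference's 0.5 kcal/mol or more; the counts compare one setting with the other and give no verdict on the harmonic treatment.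

This pair: a change of 1.9 kcal/mol in the difference, outside the 1.0 kcal/mol that covers eight pairs in ten; the dimethylcarbamoyl member stays the lower member, in electronic energy and in free energy.

How often such an estimate holds was counted on some computed cases of the class; for further cases it may hold less often.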